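I begin with what the forecaster could see. It had the two drawn structures, the list of bonds that change, the level and the medium. It had no number from any calculation.

Let me read the structures myself. The reactant is `C#[C:1][CH2:8][N:9]=[C:5]=O`. C1 is an alkyne carbon and is bonded to the methylene carbon C8. C8 is bonded to N9, and N9 is bonded to C5, the carbon of the isocyanate group. The product is `C#[C:1][C:5](=O)[N:9]=[CH2:8]`. There C1 is bonded to C5, and C8 is a methylene end on N9. So C5-C1 forms and C8-C1 breaks. C8-N9 rises to a double bond. N9-C5 drops to a single bond. The reacting atoms C1, C8, N9 and C5 form a ring of four atoms at the transition state. One molecule on each side.

Now the forecast. The forecaster reasoned that a thermal shift in a ring of four is unfavourable, because the four electrons involved could not all stay bonding. It thought that the triple bond could feed electron density into the forming bond. It reasoned that C5 would be electrophilic and would invite C1. Even so, the forecaster expected the tight ring and the giving up of a very stable isocyanate unit to make the barrier large. For the geometry, the forecaster pictured C1 sitting between its old and its new partner, and it expected both partial bonds to be equally long. It thought the product should lie somewhat above the reactant, but it judged that the symmetric ring would keep things balanced. The guess on position was therefore a central transition state.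

Now the calculation. I take the geometry before anything else. The saddle point shows C5-C1 at 1.69 Å and C8-C1 at 1.82 Å at the transition state. I also want bond orders, and a convention for them: charges are IAO charges and bond orders are Wiberg bond orders in the IAO basis, at B3LYP-D3(BJ)/def2-SVP on the data set's geometries. The calculation gives a C5-C1 bond order of 0.67 at the transition state and a C8-C1 bond order of 0.53. The two ring bonds at nitrogen come next, with a C8-N9 bond order of 1.22 and an N9-C5 bond order of 1.40. On the changing pair as a whole: on average the two forming and breaking bonds stand at 57% of their change in bond order.

Next the energies. A convention again: what follows is electronic energy at B3LYP-D3/TZVP in the gas phase wherever nothing else is named, with each barrier counted from the reactant as the data set optimised it on its own. The RGD1 data set reports no path followed from this saddle point at a DFT level; it assigned the saddle point to this reaction with a trained classifier; the energies, at B3LYP-D3/TZVP, are the set's own, and the bond orders and charges are ours, at B3LYP-D3(BJ)/def2-SVP on the set's geometries. For the forward step the calculation gives a 79.8 kcal/mol barrier in electronic energy at B3LYP-D3/TZVP in the gas phase (above the reactant as the data set optimised it on its own). Between the two sides it gives a reaction energy in electronic energy at B3LYP-D3/TZVP in the gas phase (between the molecules of the two sides, each as the data set optimised it on its own) that comes to 18.3 kcal/mol. For the way back it gives a reverse barrier in electronic energy at B3LYP-D3/TZVP in the gas phase (above the product as the data set optimised it on its own) that comes to 61.6 kcal/mol.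

Now the verdicts, item by item. On the barrier: the blind forecast of 50.0 kcal/mol for the barrier in electronic energy at B3LYP-D3/TZVP in the gas phase (above the reactant as the data set optimised it on its own) lies 29.8 kcal/mol under the calculated value. On the forming bond: the blind forecast of 2.05 Å for C5-C1 at the transition state is 0.36 Å longer than the calculated value. On the breaking bond: the forecast of 2.05 Å for C8-C1 is 0.23 Å longer than the calculated value. On the position of the saddle point: the blind forecast that the transition state would be central holds: this is a central transition state.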